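Which bonds have to be made, and which have to give up order, in `CC[C:9]#[N+:7][N-:4]C.C=[C:2]=[CH2:8]>>C=[C:2]1[C:9](CC)=[N:7][N:4](C)[CH2:8]1`?

As drawn, from left to right, this step is a 1,3-dipolar cycloaddition of a nitrile imine to an alkene.

How many bonds form, and between which atoms? Two bonds form: C9-C2 and N4-C8. Neither molecule loses a bond outright. C9-N7, a triple bond in the drawing of the reactant, is a double bond in the drawing of the product, and C2-C8 drops to a single bond.

What does the first molecule bring to these changes? The nitrile imine `CC[C:9]#[N+:7][N-:4]C` offers a chain of three atoms, C9, N7 and N4. C9 bears an ethyl group and no hydrogen. N7 has a formal positive charge and bears no substituent. N4 has a formal negative charge and bears a methyl group.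

And the second molecule? The allene `C=[C:2]=[CH2:8]` is a row of three carbons joined by two double bonds. C2 is the middle carbon and bears no hydrogen, and C8 is a methylene end. The other methylene end has no label, and its double bond to C2 stands in the drawing on both sides.

Which ends meet? The ethyl-bearing C9 joins C2, and the methyl-bearing N4 joins C8. At the saddle point the reacting atoms form a ring of five atoms.

What is new in the product `C=[C:2]1[C:9](CC)=[N:7][N:4](C)[CH2:8]1`? It has a five-membered ring, and N7 and N4 carry no formal charge. In that ring C9 bears the ethyl group, N4 the methyl group, C8 two hydrogens, and C2 a methylene group outside the ring.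

The geometries come from B3LYP-D3(BJ)/def2-SVP; the barriers, electronic energies in the gas phase, count from the separated molecules. The barrier of this step: 4.6 kcal/mol at B3LYP-D3(BJ)/def2-SVP; 7.1 kcal/mol at B3LYP-D3(BJ)/def2-TZVP; the move, +2.5 kcal/mol. Over 173 steps of the class, computed alike, that change has a median of +2.6 kcal/mol; its middle eight tenths run from +2.1 kcal/mol to +3.9 kcal/mol: this step lies inside that span. What to allow for on a next step of this class computed alike: 1.3 kcal/mol around the barrier at B3LYP-D3(BJ)/def2-SVP with the class's median added, as in eight of ten or more of these steps. On this step itself 4.6 kcal/mol with the median added gives 7.2 kcal/mol, 0.1 kcal/mol from the 7.1 kcal/mol at B3LYP-D3(BJ)/def2-TZVP: within that allowance.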